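The groups at the reacting atoms can be read straight off the drawing: `C[C:9](=O)[O:4]/[CH:6]=[N:3]/C1CCCC1>>C[C:9](=O)[N:3](C1CCCC1)[CH:6]=[O:4]`. The step drawn here, read from left to right, is a Mumm rearrangement.

On the reactant side, C9 is the carbonyl carbon of an acetyl group: it carries a methyl group and a carbonyl oxygen, and its third partner is O4. O4 stands between C9 and C6, with a single bond to each. C6 carries one hydrogen and a double bond to N3. N3 carries no hydrogen, and its remaining partner is a carbon of the cyclopentyl group. The reacting atoms thus form a chain, C9, O4, C6, N3, with the acetyl group at one end and the cyclopentyl group at the other.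

On the product side, N3 has three carbon partners: C9 of the acetyl group, C6 and the cyclopentyl carbon. C6 keeps its hydrogen and now belongs to a formyl group, with O4 as its carbonyl oxygen. Both carbonyl groups therefore sit on one nitrogen.

N3-C9 forms and O4-C9 breaks, as C9 passes from O4 to N3. In the same step, C6-O4 rises to a double bond and C6-N3 drops to a single bond.

One set of geometries, optimised at B3LYP-D3(BJ)/def2-SVP, serves both levels; by reaction energy is meant the difference between the reactant and the product, each at its lowest located minimum; electronic energies in the gas phase are used throughout. At B3LYP-D3(BJ)/def2-SVP this step's reaction energy is -17.1 kcal/mol; at B3LYP-D3(BJ)/def2-TZVP it is -14.9 kcal/mol: the reaction energy shifts by +2.2 kcal/mol. In this class, with 147 steps counted, shifts run from +1.2 kcal/mol to +2.8 kcal/mol in eight cases of ten, with a median of +2.1 kcal/mol; this step, one of those counted, lies inside that span. For a further step in this class, the class's rule gives its reaction energy at B3LYP-D3(BJ)/def2-TZVP as the one at B3LYP-D3(BJ)/def2-SVP plus 2.1 kcal/mol, with a margin of 0.9 kcal/mol, that span's farthest reach from its median; the margin is on the shift between the two levels alone, not on how accurate either level is. For this step the rule yields -17.1 kcal/mol plus 2.1 kcal/mol, that is -15.0 kcal/mol, where B3LYP-D3(BJ)/def2-TZVP gives -14.9 kcal/mol; the difference, 0.1 kcal/mol, is inside the margin.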